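`C[S@@:7](=[O:9])[C@:2](C)(C=O)[CH3:3]`

H3-O9 is the new bond to be made, read off this drawing: `C[S@@:7](=[O:9])[C@:2](C)(C=O)[CH3:3]>>C[S:7][OH:9].C[C:2](C=O)=[CH2:3]`. H3-C3 breaks and C2-S7 breaks. As drawn, from left to right, this step is a sulfoxide syn elimination.

Start with the reactant, `C[S@@](=O)C(C)(C)C=O`. It is a small aldehyde with a sulfoxide group on the carbon next to the aldehyde carbon. That neighbouring carbon is C2, and it carries four groups and no hydrogen: the sulfur S7, the aldehyde group, a plain methyl group and the methyl group C3. The two methyl groups on C2 are alike in the unlabelled structure; the labels pick out C3 as the one that reacts, and the hydrogen it gives up is called H3. S7 carries a methyl group of its own, the oxygen O9 and C2, and it is drawn as a stereocentre. In the reactant O9 is bonded to S7 alone. All the atoms are drawn without formal charges.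

Now the change itself. One molecule goes in and two come out. The hydrogen H3 travels from C3 to O9: the H3-C3 bond breaks and H3-O9 forms. The C2-S7 bond breaks in the same step, and this parts the sulfur group from the carbon skeleton. C3-C2 rises to a double bond, and S7-O9 drops to a single bond. The sulfur and the oxygen stay joined and leave as one molecule, the sulfenic acid `C[S:7][OH:9]`, in which S7 carries its methyl group and O9, and O9 carries the former H3. This product is drawn with no stereocentre at S7. The other product is `C[C:2](C=O)=[CH2:3]`. In it C2 carries the plain methyl group and the aldehyde group, and C3 has become a methylene end with two hydrogens. The new double bond stands directly beside the carbon-oxygen double bond of the aldehyde group, and that aldehyde group comes through the step unchanged as drawn. The methyl group on S7 also comes through unchanged, so the groups next to the reacting atoms are the aldehyde group and the plain methyl group on C2 and the methyl group on S7.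

How far a bond has come means the share that it has made of its change in Wiberg bond order between the path's two ends; energies are electronic, at B3LYP-D3(BJ)/def2-SVP, in the gas phase, counted from the minimum at the reactant end of the path. The step has a barrier of 15.5 kcal/mol and a reaction energy of -0.4 kcal/mol. The saddle point has H3-O9 at 1.34 Å (bond order 0.36), H3-C3 at 1.28 Å (bond order 0.53) and C2-S7 at 2.62 Å (bond order 0.26). On the mean the three forming and breaking bonds have come 52% of their way at the saddle point; the 65 steps of its class computed alike show a median of 50%, eight of ten between 49% and 52%: this step lies at the upper edge of that span, within a point of its end. These steps split at their median reaction energy, +1.2 kcal/mol: the half with the lower reaction energies has its saddle points at a median of 50%, the other half at 51%: within a point of each other: in this class the two halves do not part; this step is of the half with the lower reaction energies. Beside two other classes computed alike, from the most downhill on, each with its median reaction energy and the median of how far the bonds have come at its saddle points: 44 steps of the kind an uncatalysed four-centre hydrosilylation of a carbonyl group: -36.5 kcal/mol, 42%; 1,479 steps of the kind a 1,3-dipolar cycloaddition of a nitrile oxide to an alkene: -34.6 kcal/mol, 26%; this step's own class, 65 steps: +1.2 kcal/mol, 50%. In this step's class the bonds have come within 2 points of the class's median in eight of ten or more of the steps: so much to allow for on a next step of the class. Oxidised sulfur needs a larger basis than def2-SVP. On the same geometries the more reliable ωB97M-V/def2-TZVP gives this step a barrier of 30.3 kcal/mol and a reaction energy of +9.2 kcal/mol. In electronic energy the step is therefore uphill, not downhill. At ωB97M-V/def2-TZVP the median reaction energy for this step's class would be about +10 kcal/mol in place of +1.2 kcal/mol. At ωB97M-V/def2-TZVP the median reaction energy for the 1,3-dipolar cycloaddition of a nitrile oxide to an alkene would be about -45 kcal/mol in place of -34.6 kcal/mol.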